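Start at the reactant end of the path, with the anion exactly as drawn and all its bonds in place. The whole change is `C[Si](C)(C)c1cc2[c:5]([C:1](=[O:2])[O-:4])[n:8][o:9][c:7]2cc1F>>C[Si](C)(C)c1cc([C:5]#[N:8])[c:7]([O-:9])cc1F.[C:1](=[O:2])=[O:4]`. As drawn, from left to right, this step is a Kemp decarboxylation, in which a 1,2-benzisoxazole-3-carboxylate loses carbon dioxide as the N-O bond breaks, drawn as one step.

Read the left side atom by atom. C5 sits in a five-membered ring made of C5, N8, O9, C7 and one further carbon, and that ring is fused to a benzene ring through C7 and that further carbon. The benzene ring carries a trimethylsilyl group and a fluorine on adjacent carbons. C5 also holds the carboxylate carbon C1, which is bonded to O2 and O4, with the negative charge drawn on O4. N8 is joined to C5 and to O9, and O9 is joined to C7.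

On the right, the five-membered ring is open. In `C[Si](C)(C)c1cc([C:5]#[N:8])[c:7]([O-:9])cc1F` the atoms C5 and N8 make up a cyano group, and the negative charge is drawn on O9, which is still bonded to C7. Beside it stands `[O:2]=[C:1]=[O:4]`, built from C1, O2 and O4.

The drawing shows two bonds breaking, C1-C5 and N8-O9, and no new bond between atoms that were apart. O4-C1 rises to a double bond, and C5-N8 ends as the triple bond of the cyano group. What a synthetic chemist wants from the calculation is plain: how the two breaks are timed and what the step costs.

For the energies, unless something else is named, barriers are counted from the minimum at the reactant end of the path and given in electronic energy, in a conductor-like polarizable continuum model of acetonitrile, at B3LYP-D3(BJ)/ma-def2-SVP (with p functions on hydrogen); the geometries were optimised in that medium too. For the bonds, bond orders are Wiberg bond orders in the IAO basis and charges are IAO charges.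

Along the path, keep an eye on C1-C5 and N8-O9: the point at 24% of the stretch of the path in which the bonds change has an electronic energy at B3LYP-D3(BJ)/ma-def2-SVP (with p functions on hydrogen) in a conductor-like polarizable continuum model of acetonitrile of 12.2 kcal/mol above the minimum at the reactant end of the path, with 1.61 Å for C1-C5 (bond order 0.79), 1.76 Å for N8-O9 (0.75). The path runs in one stage.

Where does the transition state lie? The transition state is reached at 54% of the stretch of the path in which the bonds change. How high is it? The calculation gives a barrier of 18.7 kcal/mol in electronic energy above the minimum at the reactant end of the path at B3LYP-D3(BJ)/ma-def2-SVP (with p functions on hydrogen) in a conductor-like polarizable continuum model of acetonitrile. The same climb appears as a barrier of 26.2 kcal/mol in electronic energy above the minimum at the reactant end of the path at ωB97M-V/def2-TZVP//B3LYP-D3(BJ)/ma-def2-SVP (with p functions on hydrogen) in a conductor-like polarizable continuum model of acetonitrile.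

Is that transition state early, central or late? Early or late is judged here by the bond orders: on average the two breaking bonds have come 55% of their way at the transition state (early under 40%, late over 60%), which makes it central; the place on the way, in per cent of the stretch, is a second measure.

Do C1-C5 and N8-O9 change together or one after the other? Along the path N8-O9 changes before C1-C5. Where along the stretch does each reach the midpoint of its change? N8-O9 has made half of its change by 42% of the stretch of the path in which the bonds change, and C1-C5 has made half of its change by 59% of that stretch. And at the transition state itself, which of the two has gone further? At the transition state, C1-C5 is less advanced than N8-O9.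

Beyond the crest, look again at C1-C5 and N8-O9: the point at 74% of the stretch of the path in which the bonds change has an electronic energy at B3LYP-D3(BJ)/ma-def2-SVP (with p functions on hydrogen) in a conductor-like polarizable continuum model of acetonitrile of 14.5 kcal/mol above the minimum at the reactant end of the path, with 2.00 Å for C1-C5 (bond order 0.26), 2.30 Å for N8-O9 (0.15). At 74% of that stretch the path is not yet at its end: the energy there lies 40.7 kcal/mol above the minimum at the product end of the path. For the step as drawn, the calculation finds a reaction energy that comes to -26.2 kcal/mol in electronic energy between the minima at the two ends of the path at B3LYP-D3(BJ)/ma-def2-SVP (with p functions on hydrogen) in a conductor-like polarizable continuum model of acetonitrile.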